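How do I read the step `CC[C:8]#[N+:6][CH2-:1].C/[CH:4]=[CH:2]\OC(F)(F)F>>CC[C:8]1=[N:6][CH2:1][C@H:4](C)[C@@H:2]1OC(F)(F)F`, and how far does its barrier depend on the way it is calculated?

Two bonds have to be made: C8-C2 and C1-C4. As drawn, from left to right, this step is a 1,3-dipolar cycloaddition of a nitrile ylide to an alkene. In the nitrile ylide `[CH2-:1][N+:6]#[C:8]CC`, the reacting chain runs from C1, a methylene end with a formal negative charge, through N6, which has a formal positive charge, to C8. That carbon is triple-bonded to N6 and bears an ethyl group. The alkene `C/[CH:4]=[CH:2]\OC(F)(F)F` has its double bond between C4 and C2. C4 bears a methyl group and one hydrogen, C2 bears a trifluoromethoxy group and one hydrogen, and the methyl and trifluoromethoxy groups stand cis across the double bond. C2-C4 drops to a single bond. New in the product `CC[C:8]1=[N:6][CH2:1][C@H:4](C)[C@@H:2]1OC(F)(F)F` is a five-membered ring of C1, N6, C8, C2 and C4, with a double bond between N6 and C8 and no formal charges. C2 and C4 are now stereocentres.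

Barriers from the separated molecules, in electronic energy, in the gas phase, on geometries optimised at B3LYP-D3(BJ)/def2-SVP. Between B3LYP-D3(BJ)/def2-SVP and B3LYP-D3(BJ)/def2-TZVP this step's barrier moves by +2.3 kcal/mol: from 4.7 kcal/mol to 7.0 kcal/mol. In its class 250 steps are computed alike, median move +1.9 kcal/mol; eight of ten are found in the span from +1.4 kcal/mol to +2.6 kcal/mol: this step lies inside that span. To estimate the barrier at B3LYP-D3(BJ)/def2-TZVP of a next step computed alike, take its barrier at B3LYP-D3(BJ)/def2-SVP, add the median of the class and keep 0.7 kcal/mol as allowance; eight of ten or more of the counted steps lay inside. With nothing added this step's barrier at B3LYP-D3(BJ)/def2-SVP lies 2.3 kcal/mol from the one at B3LYP-D3(BJ)/def2-TZVP; the class's median brings it to 6.6 kcal/mol, which is 0.4 kcal/mol off: within the allowance. This step belongs to the 250 steps counted.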